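How close can someone come to the barrier and the transition state of this step, working from the drawing alone?

Let us begin with what the forecaster had. It could see the structures, the bonds that change and what was asked. It could see no number of the calculation. Here is the step as drawn: `C1C[C@H]([C@@H]2CC[C@H:2]([CH2:5][C@@H]2[C@@H]1[C@H](C(Nc1cc(-c2ncccc2)c(Cl)cc1)=O)C)[O:1][C:8](C)=[O:4])C>>[OH:4][C:8](=[O:1])C.C1[C@H]2[C@@H](CC[C@H]([C@H]2[CH:5]=[CH:2]C1)[C@H](C(=O)Nc1cc(-c2ncccc2)c(Cl)cc1)C)C`. As drawn, the step is a loss of acetic acid from an acetate.

Read the left side with care. The acetate group sits on the ring carbon C2 through O1, and C8 carries the carbonyl oxygen O4. C5 is the ring neighbour of C2, and it bears H5. On the right, O4 carries the former H5, O1 has left C2, and C2 and C5 are joined by a double bond in the ring. So O4-H5 forms, while O1-C2 and C5-H5 break. C8-O4 becomes single, C8-O1 turns into a double bond, and C2-C5 becomes double.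

Now follow the forecaster's thinking. The forecaster pictured a single step in which O4 would reach around for H5 as O1-C2 broke. It reasoned that this cleavage would run ahead of the proton transfer. The forecaster expected cationic character on C2 and negative charge on the acetate. It argued that a secondary C2 should stabilise this polarisation, and that this should stretch the breaking bond further. The forecaster expected C5-H5 to be only moderately stretched. It expected the remote amide, chloroaryl and pyridine groups to have little electronic influence. The forecaster reasoned that few rotors would freeze in the cyclic transition state. It concluded that the free energy barrier should stay close to the enthalpy barrier.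

With that laid out, we can turn to the calculation. Behind both energies and geometries stands OrbMol v2 (a neural network potential). The potential was fitted to ωB97M-V with def2-TZVPD. Electronic energies were corrected by a small network trained on like steps at the potential's target DFT level. The scale is gas-phase free energy (low modes treated after Grimme, at 298 K and 1 atm), from the minimum at the start of the path.

Take the energies of the step. The two sides of the reaction are separated by a 1.5 kcal/mol reaction energy between the two end minima, with the products together as one complex. The step itself has a barrier of 41.1 kcal/mol. The blind forecast of 44.0 kcal/mol for the barrier ended up 2.9 kcal/mol too high. One starting conformer stands behind the barrier.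

Next, look at the bonds themselves. GFN2-xTB provided the Wiberg bond orders. The three bonds that form or break carry an O4-H5 bond order of 0.32 in the transition state, an O1-C2 bond order of 0.24 and a C5-H5 bond order of 0.48. The acetate carbon and the ring pair show a C8-O4 bond order of 1.41, a C8-O1 bond order of 1.51 and a C2-C5 bond order of 1.39.

Lengths complete the picture. The new bond to H5 appears with an O4-H5 distance of 1.35 Å at the saddle point and O4-H5 at 0.98 Å at the product end.

Look now at the carbon-oxygen bond on C2. The optimised structures have O1-C2 at 1.45 Å in the path's first minimum and O1-C2 at 2.09 Å at the transition state. The forecast of 2.15 Å for O1-C2 turned out 0.06 Å too long.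

The hydrogen on C5 is the remaining question. The computed structures place C5-H5 at 1.09 Å at the reactant end of the path and C5-H5 at 1.29 Å at the saddle. The guess of 1.30 Å for C5-H5 ended up 0.01 Å too long. The correction enters the electronic energy only, and the thermal terms are the potential's own.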